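`[N-:7]=[N+:3]=[O:5].CC(C)(C)OC(=O)[C:9](C)=[CH2:4]>>CC(C)(C)OC(=O)[C@@:9]1(C)[N:7]=[N:3][O:5][CH2:4]1`

`[N-:7]=[N+:3]=[O:5].C[C:9](CC#N)=[CH2:4]>>C[C@:9]1(CC#N)[N:7]=[N:3][O:5][CH2:4]1`

The pair shown is made of two reactions of a single class: each time, from left to right as drawn, a 1,3-dipolar cycloaddition of nitrous oxide to an alkene.

The single change between the two reactions is the group on C9: a tert-butoxycarbonyl group in the tert-butoxycarbonyl member, a cyanomethyl group in the cyanomethyl member. The left-hand side of each reaction holds two separate molecules. One is nitrous oxide, a chain of N7, N3 and O5 with N3 in the centre. The other is an alkene whose double bond C4-C9 joins a methylene end, C4, to C9, which bears a methyl group and the varied group. The right-hand side of each reaction holds one molecule, a five-membered ring of C9, N7, N3, O5 and C4. In both members, O5-C4 and N7-C9 are the new bonds, and they close the ring. No bond is gone: C4-C9 drops to a single bond, and O5-N3 drops to a single bond. The varied group stands directly on C9, an atom whose bonds change, on both sides of each reaction. In the tert-butoxycarbonyl member, the carbonyl carbon of the group is bonded to C9, and the tert-butyl end lies further off. In the cyanomethyl member, a methylene carbon is bonded to C9, and the cyano group lies further off.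

The four numbers rest on the structures optimised at B3LYP-D3(BJ)/def2-SVP; what is compared throughout is the electronic reaction energy in the gas phase; reaction energies are ranked with their signs, the more negative being the lower, and not ranked at 1.0 kcal/mol or less apart; one definition serves both members: right-hand side less left-hand side, taken between the separate, relaxed molecules of the two sides.

The tert-butoxycarbonyl member's reaction energy at B3LYP/def2-SVP amounts to 0.6 kcal/mol, the cyanomethyl member's to -2.0 kcal/mol, so that the cyanomethyl member lies 2.6 kcal/mol lower.

At B3LYP-D3(BJ)/def2-SVP the reaction energy of the tert-butoxycarbonyl member is -4.1 kcal/mol and that of the cyanomethyl member -6.8 kcal/mol; the cyanomethyl member's reaction energy is the lower of the two, by 2.7 kcal/mol.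

Run the cyanomethyl member's reaction forwards and the tert-butoxycarbonyl member's backwards, on paper: the energy of that exchange is the cyanomethyl member's reaction energy less the tert-butoxycarbonyl member's.

Putting B3LYP-D3(BJ)/def2-SVP in place of B3LYP/def2-SVP shifts the tert-butoxycarbonyl member's reaction energy by -4.7 kcal/mol and the cyanomethyl member's by -4.8 kcal/mol: the difference goes from -2.6 kcal/mol to -2.7 kcal/mol, a change of 0.1 kcal/mol.

The count for this class covers 245 pairs built from 216 reactions: signs aside, the median is 4.9 kcal/mol for a reaction energy's shift and 0.5 kcal/mol for a difference's change, and 0.9 kcal/mol bounds the change in eight pairs out of ten; for the 181 pairs that can be ranked at B3LYP/def2-SVP, the ranking at B3LYP-D3(BJ)/def2-SVP is the same in 165, reversed in none and too close to call in 16; this pair is one of the pairs counted for the class.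

If a pair is a new one of this class, the difference at B3LYP-D3(BJ)/def2-SVP can be put equal to the one at B3LYP/def2-SVP, a rule that is off by 0.9 kcal/mol or less eight times out of ten; of the 181 ranked pairs the ranking survives in 165; for a single reaction energy the median shift is 4.9 kcal/mol: at least twice a difference's 0.5 kcal/mol; whether either level is right in itself, these counts do not say.

Held against that rule, this pair's difference changes by 0.1 kcal/mol, within the rule's 0.9 kcal/mol; at B3LYP/def2-SVP as at B3LYP-D3(BJ)/def2-SVP, the lower reaction energy belongs to the cyanomethyl member.

How often such an estimate holds was counted on some computed cases of the class; for further cases it may hold less often.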